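A forecaster looking at this step could see only the drawn structures and the list of bonds that change; it could see no number of the calculation. The reaction as drawn is `c1(-c2nn[nH]n2)c(-c2ccc(CN(c3nsnc3[C@]([O-:7])(OC)[NH2+:3]CCC)CCC)cc2)cccc1.[nH:5]1[c:4](=[O:10])cccc1>>n1c(c([C@@](OC)([OH:7])[NH:3]CCC)ns1)N(CCC)Cc1ccc(-c2c(cccc2)-c2nn[nH]n2)cc1.[n:5]1[c:4]([OH:10])cccc1`. What happens here is a proton relay via 2-pyridone that turns a zwitterionic tetrahedral adduct into the neutral one.

In the substrate, N3 carries a positive formal charge and O7 a negative one, and both sit on the same carbon, which also bears the methoxy group and a five-membered ring holding sulfur. In the pyridone, H5 sits on the ring nitrogen N5, and its neighbour C4 carries O10. Two bonds form, O7-H5 and H3-O10, and two break, N3-H3 and N5-H5. In the products, the former H5 is bonded to O7 and the former H3 to O10, and N3 is neutral.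

The forecaster reasoned that separated charges on atoms bonded to the same carbon should be very unfavourable in the gas phase. It reasoned that neutralising them should release far more energy than the change of the pyridone into its hydroxy tautomer would cost. The forecaster concluded that this release of energy should make the barrier an easy one. The forecaster judged the alkoxide to be the strongest base present and the pyridone nitrogen to hold a fairly acidic proton. It expected the transfer of H5 to run ahead of the transfer of H3, with N5-H5 clearly stretched at the saddle point. The forecaster assumed that O10 would become a good base only once the pyridone had lost H5. N3-H3 should therefore be stretched less than N5-H5, in the forecaster's view.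

Both energies and geometries stem from the neural network potential OrbMol v2. The scale is gas-phase electronic energy, from the starting minimum; at the reactant end the molecules lie together as a single complex. The step has a reaction energy that comes to -1.5 kcal/mol from the first minimum to the last, with the products together as one complex. The computation gives a barrier that comes to 5.5 kcal/mol; the blind forecast of 3.0 kcal/mol for the barrier came out 2.5 kcal/mol too low. One conformer and arrangement of the partners was followed, and a lower one is not ruled out.

The geometry of the saddle point comes next, beginning with the two bonds that form. O7-H5 at the transition state, 1.37 Å, is longer than H3-O10, 1.16 Å. The optimised products show O7-H5 measuring 1.00 Å at the product end and an H3-O10 distance of 1.00 Å in the path's last minimum. GFN2-xTB gave the bond orders, of Wiberg's kind. The two forming bonds carry a bond order of 0.26 for O7-H5 at the saddle point and a bond order of 0.50 for H3-O10. The pyridone carbonyl shows a bond order of 1.29 for O10-C4.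

Now the two bonds that break. The ammonium group carries an N3-H3 distance of 1.05 Å in the path's first minimum. Next comes an N3-H3 distance of 1.35 Å in the transition structure; the forecast of 1.14 Å for N3-H3 lay 0.21 Å too short. The same picture has a bond order of 0.37 for N3-H3, beside a bond order of 0.61 for N5-H5. On the other partner, the ring nitrogen of the pyridone carries N5-H5 at 1.04 Å at the start of the path. N5-H5 at the saddle point, 1.14 Å, is shorter than N3-H3, 1.35 Å. The blind guess of 1.25 Å for N5-H5 in the transition state turned out 0.11 Å too long. The potential approximates ωB97M-V with def2-TZVPD. The energy of the saddle point was lowered by three tenths of a kcal/mol, to match DFT on related steps. Electronic energies hold no zero-point energy, and a hydrogen moves in this step. The drawing leaves out a hydrogen bond from a hydrogen on nitrogen of the substrate to O7, present at all three points.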